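How far along its path does the saddle point of this step lie, `CC/[CH:1]=[N+:6](/C)[O-:2].CC(=O)[C:7]#[CH:4]>>CC[C@H:1]1[N:6](C)[O:2][C:7](C(C)=O)=[CH:4]1`, and how does that stand among steps of its kind?

Let us begin with the bonds. Two new bonds have to be made, C1-C4 and O2-C7, and the drawing shows no bond that has to be broken outright. The remaining changes are changes of order: C1-N6 drops to a single bond, and C4-C7 drops to a double bond. N6-O2 is drawn as a single bond on both sides of the arrow.

Now take the two molecules in turn. The one on the left, `CC/[CH:1]=[N+:6](/C)[O-:2]`, has C1 doubly bonded to N6. N6 carries a formal positive charge, and O2, bonded to N6, carries a formal negative charge. Its partner, `CC(=O)[C:7]#[CH:4]`, has a triple bond between C4 and C7. As drawn, from left to right, this step is a 1,3-dipolar cycloaddition of a nitrone to an alkyne.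

Next, look at what each reacting atom bears. C1 carries one hydrogen and an ethyl group. N6 carries a methyl group beside its bonds to C1 and O2. O2 has N6 as its one neighbour. On the other molecule, C4 is the terminal carbon of the triple bond and carries one hydrogen. C7 carries the acetyl group, and the carbonyl carbon of that group is bonded directly to C7. The two ends of the triple bond therefore differ as drawn: one bears a hydrogen, the other the acetyl group.

The drawing also tells us which end goes where. C1, with its ethyl group, is joined to C4, the end with the hydrogen. O2 is joined to C7, the end with the acetyl group.

Now read the product, `CC[C@H:1]1[N:6](C)[O:2][C:7](C(C)=O)=[CH:4]1`. Here C1, N6, O2, C7 and C4 make a five-membered ring, and going round it we meet the atoms in that order. C1 is a stereocentre, drawn with one configuration, and bears the ethyl group, a hydrogen, N6 and C4. N6 still bears its methyl group, and neither N6 nor O2 carries a formal charge in the ring. The ring double bond joins C4 and C7, with the hydrogen on C4 and the acetyl group on C7.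

Between the two ends of the path stands the saddle point, where the reacting atoms form a ring of five atoms.

How far a bond has come means the share that it has made of its change in Wiberg bond order between the path's two ends; energies are electronic, at B3LYP-D3(BJ)/def2-SVP, in the gas phase, counted from the complex of the two partners. 13.7 kcal/mol is the barrier, -42.6 kcal/mol the reaction energy. The saddle point in numbers: C1-C4 2.05 Å (bond order 0.41) and O2-C7 2.33 Å (bond order 0.22). The 223 steps of its class, computed alike, have a median of 31% for how far the two forming bonds have come at the saddle point, and eight of ten lie between 28% and 33%; here it is 31% on the mean: this step lies inside that span. Up to a reaction energy of -43.3 kcal/mol, their median, these steps make up the more downhill half, with saddle points at a median of 29%; the other half at 32%: in this class the bonds have come less far at the saddle points of the more downhill steps; this step is of the less downhill half. Three classes, computed alike and ordered by their median reaction energies, each with that median and, behind it, the median of how far the bonds have come at its saddle points: this step's own class, 223 steps: -43.3 kcal/mol, 31%; 142 steps of the kind a loss of carbon dioxide from a beta-lactone ([2+2] cycloreversion to an alkene): -14.7 kcal/mol, 59%; 67 steps of the kind a [1,7]-sigmatropic hydrogen shift: -3.7 kcal/mol, 49%. Eight of ten or more of the steps of this step's class keep within 3 points of its median; allow for as much on a next step of the class; less far the more downhill that next step is.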